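In the step `CC[CH:9]([OH:6])[CH2:3][CH3:8]>>CC[CH:9]=[O:6].[CH2:8]=[CH2:3].[H][H]`, a hydroxyl group sits on C9, and next to C9 stands C3, the methylene carbon of an ethyl group that ends in the methyl carbon C8. A hydrogen-hydrogen bond forms, a carbon-carbon bond breaks, a carbon-hydrogen bond breaks, a hydrogen-oxygen bond breaks, a carbon-carbon single bond becomes a double bond and a carbon-oxygen single bond becomes a double bond: this step and the other members of its class, steps that start from one molecule, taken from two public data sets and computed anew, share this pattern of bonds. The sorting looks at the changing bonds and at which of them share an atom, at nothing beyond in the molecule; the members hold up to 8 non-hydrogen atoms. The reactant `CC[CH:9]([OH:6])[CH2:3][CH3:8]` is a secondary alcohol with an unbranched chain of five carbons, and C9 is its middle carbon. C9 bears O6, one hydrogen, C3 and a further ethyl group. O6 bears H6 as its one hydrogen, and H8 is one of the three hydrogens on C8. C3 bears two hydrogens and links C9 to C8, so O6 and C8 stand at the two ends of the chain O6, C9, C3, C8. In this step C8-H8, O6-H6 and C9-C3 break, and H6-H8 forms, the one new single bond. At the saddle point the reacting atoms O6, H6, H8, C8, C3 and C9 form a ring of six atoms. Three product molecules result. H6 and H8 make up dihydrogen, `[H][H]`. C3-C8 rises to a double bond in ethene, `C=C`, with two hydrogens on each carbon. C9-O6 rises to a double bond in the aldehyde `CC[CH:9]=[O:6]`, where C9 bears O6, one hydrogen and the ethyl group. The two barriers are taken from the minimum at the reactant end of the path; one level serves throughout, B3LYP-D3(BJ)/def2-SVP in the gas phase, for geometries and harmonic frequencies too; in this class one molecule passes through the saddle point. Zero-point energy is what a molecule's vibrations keep at absolute zero; a barrier takes in its change from starting point to saddle point. The electronic barrier of this step, 81.8 kcal/mol, becomes 74.7 kcal/mol with zero-point energy: the correction amounts to -7.1 kcal/mol. In the 41 steps counted for this class the median correction is -7.3 kcal/mol, four in five from -8.4 kcal/mol to -6.2 kcal/mol; this step's correction lies inside that range. With 7.3 kcal/mol taken off, the electronic barrier met the barrier with zero-point energy within 1.1 kcal/mol in at least four of five counted steps; the same serves for a further step of the class. What the median correction gives here, 74.5 kcal/mol, misses the computed 74.7 kcal/mol by 0.2 kcal/mol: inside the margin.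

How often such an estimate holds was counted on some computed cases of the class; for further cases it may hold less often.

This step's electronic barrier is better taken from ωB97M-V/def2-TZVP, which on the same geometries gives 90.3 kcal/mol.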